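In `C[N+:1](=[CH2:5])[N-:4]C(=O)C(F)(F)F`, the methyl group and the methylene carbon C5 both sit on N1, which carries the formal plus charge. Next to it, N4 carries the formal minus charge and the trifluoroacetyl group. In `C[C:7](C)=[CH2:2]`, C7 bears two methyl groups and C2 is a methylene end. The step as drawn joins these two molecules:

`C[N+:1](=[CH2:5])[N-:4]C(=O)C(F)(F)F.C[C:7](C)=[CH2:2]>>C[N:1]1[CH2:5][CH2:2][C:7](C)(C)[N:4]1C(=O)C(F)(F)F`

As drawn, from left to right, this step is a 1,3-dipolar cycloaddition of an azomethine imine to an alkene.

Which bonds change across the arrow? C5-C2 forms and N4-C7 forms. C5-N1 drops to a single bond and C2-C7 drops to a single bond. The product is a five-membered ring that holds both nitrogen atoms side by side, with the methyl group on one and the trifluoroacetyl group on the other.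

How high is the saddle point between these two sides, and how far does the number differ from level to level? The saddle point and the minima on both sides were optimised at B3LYP-D3(BJ)/def2-SVP in the gas phase. Every other level here is a single point on those geometries.

What follows is electronic energy at B3LYP-D3(BJ)/def2-SVP in the gas phase, with each barrier counted from the separated molecules, wherever nothing else is named. The calculation gives a barrier that comes to 2.4 kcal/mol above the separated molecules, in electronic energy at B3LYP-D3(BJ)/def2-SVP in the gas phase. For the two sides of the step, it gives a reaction energy that comes to -44.7 kcal/mol between the separate, relaxed molecules of the two sides, in electronic energy at B3LYP-D3(BJ)/def2-SVP in the gas phase.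

What part does the dispersion term play in that figure? At B3LYP-D3(BJ)/def2-SVP, in electronic energy, the D3(BJ) dispersion term lowers the barrier, counted from the separated molecules, by 10.0 kcal/mol. With the term left off, the figure on those same geometries is a barrier that comes to 12.4 kcal/mol above the separated molecules, in electronic energy at B3LYP/def2-SVP//B3LYP-D3(BJ)/def2-SVP in the gas phase. The two sides then stand at a reaction energy that comes to -34.5 kcal/mol between the separate, relaxed molecules of the two sides, in electronic energy at B3LYP/def2-SVP//B3LYP-D3(BJ)/def2-SVP in the gas phase.

What does another functional give on the same basis set? The answer is a barrier that comes to 4.7 kcal/mol above the separated molecules, in electronic energy at ωB97X-D/def2-SVP//B3LYP-D3(BJ)/def2-SVP in the gas phase. As a shift, going from B3LYP-D3(BJ)/def2-SVP to ωB97X-D/def2-SVP//B3LYP-D3(BJ)/def2-SVP, in electronic energy in the gas phase, raises the barrier, counted from the separated molecules, by 2.3 kcal/mol. The two sides of the step come to a reaction energy that comes to -53.0 kcal/mol between the separate, relaxed molecules of the two sides, in electronic energy at ωB97X-D/def2-SVP//B3LYP-D3(BJ)/def2-SVP in the gas phase.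

Now one further functional, taken with two basis sets in turn. The first pairing yields a barrier that comes to 4.9 kcal/mol above the separated molecules, in electronic energy at M06-2X/6-31G(d)//B3LYP-D3(BJ)/def2-SVP in the gas phase. Against the geometry's own level, going from B3LYP-D3(BJ)/def2-SVP to M06-2X/6-31G(d)//B3LYP-D3(BJ)/def2-SVP, in electronic energy in the gas phase, raises the barrier, counted from the separated molecules, by 2.5 kcal/mol. Its figure for the two sides is a reaction energy that comes to -51.5 kcal/mol between the separate, relaxed molecules of the two sides, in electronic energy at M06-2X/6-31G(d)//B3LYP-D3(BJ)/def2-SVP in the gas phase.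

The second pairing yields a barrier that comes to 9.7 kcal/mol above the separated molecules, in electronic energy at M06-2X/def2-TZVP//B3LYP-D3(BJ)/def2-SVP in the gas phase. Here, going from B3LYP-D3(BJ)/def2-SVP to M06-2X/def2-TZVP//B3LYP-D3(BJ)/def2-SVP, in electronic energy in the gas phase, raises the barrier, counted from the separated molecules, by 7.3 kcal/mol. The two sides come out at a reaction energy that comes to -43.3 kcal/mol between the separate, relaxed molecules of the two sides, in electronic energy at M06-2X/def2-TZVP//B3LYP-D3(BJ)/def2-SVP in the gas phase.

What remains is one last functional, on that same basis set. On those geometries it brings a barrier that comes to 9.7 kcal/mol above the separated molecules, in electronic energy at ωB97M-V/def2-TZVP//B3LYP-D3(BJ)/def2-SVP in the gas phase. For the two sides, it brings a reaction energy that comes to -45.9 kcal/mol between the separate, relaxed molecules of the two sides, in electronic energy at ωB97M-V/def2-TZVP//B3LYP-D3(BJ)/def2-SVP in the gas phase. The shift completes the series: going from B3LYP-D3(BJ)/def2-SVP to ωB97M-V/def2-TZVP//B3LYP-D3(BJ)/def2-SVP, in electronic energy in the gas phase, raises the barrier, counted from the separated molecules, by 7.3 kcal/mol.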